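The forecaster had the structures of this step, the bonds that change, the level, the medium and the question. No energy, distance or bond order of the calculation was open to it. The step as drawn is `CO[C:4]([O:5][C@H:1](c1cccc(F)c1)[CH:6]=[CH2:3])=[CH2:8]>>CO[C:4](=[O:5])[CH2:8][CH2:3]/[CH:6]=[CH:1]\c1cccc(F)c1`. As drawn, from left to right, this step is a Claisen-type [3,3]-sigmatropic rearrangement of an allyl vinyl or allyl aryl ether, sulfide or amine.

In the drawn reactant, C4 carries the methoxy group, O5 and the methylene end C8. O5 is joined to C1, which bears the fluorophenyl ring and C6, and C6 is double-bonded to the methylene end C3. Across the step C8-C3 forms and O5-C1 breaks. In the drawn product C4-O5 has risen to a double bond and C8-C4 has dropped to a single bond. At the other end of the chain C1-C6 has risen to a double bond and C6-C3 has dropped to a single bond.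

The forecaster reasoned that the methoxy group on C4 would feed electron density toward C8. It reasoned that this donation would help the C8-C3 bond develop and would stabilize the emerging carbonyl character at C4. The forecaster reasoned that the fluorophenyl ring would delocalize the partial positive charge building on C1 as O5-C1 stretched. The forecaster thought that both effects would pull the saddle point toward a character with bond breaking advanced. A cis alkene in the product was expected to demand a pseudo-axial place for the aryl group in the chair. The forecaster expected that place to raise the barrier somewhat. The forecaster judged that the net of these effects would fix the barrier and the lengths of C8-C3 and O5-C1 at the saddle point. The forecaster judged that the transition state would be central between reactant and product.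

The calculation has the reacting atoms in a ring of six atoms, in a chair. For the height of this saddle point, what follows is electronic energy at PBE0-D3(BJ)/def2-SVP on geometries from B3LYP-D3(BJ)/def2-SVP in the gas phase, with each barrier counted from the reactant at its lowest located minimum, wherever nothing else is named. The climb from the reactant comes out as a barrier of 23.1 kcal/mol above the reactant at its lowest located minimum, in electronic energy at PBE0-D3(BJ)/def2-SVP//B3LYP-D3(BJ)/def2-SVP in the gas phase. The blind forecast of 24.0 kcal/mol for the barrier in electronic energy above the reactant at its lowest located minimum at PBE0-D3(BJ)/def2-SVP//B3LYP-D3(BJ)/def2-SVP in the gas phase turned out 0.9 kcal/mol too high, which counts as a hit. The step as a whole comes with a reaction energy of -39.4 kcal/mol between the reactant and the product, each at its lowest located minimum, in electronic energy at PBE0-D3(BJ)/def2-SVP//B3LYP-D3(BJ)/def2-SVP in the gas phase.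

Geometry is the next question. For the bond that forms, the path runs to C8-C3 at 1.54 Å at the product end of the path, and the optimised saddle point has C8-C3 at 2.61 Å at the transition state. The forecast of 2.30 Å for C8-C3 turned out 0.31 Å too short. The bond that breaks starts from O5-C1 at 1.46 Å at the reactant end of the path, and the saddle point has O5-C1 at 1.87 Å at the transition state. The forecast of 2.02 Å for O5-C1 turned out 0.15 Å too long, which counts as a hit.

How far have the bonds come at that point? Here the bond orders are of Wiberg's kind, in the IAO basis and the charges are IAO charges, at B3LYP-D3(BJ)/def2-SVP. The two bonds named in the drawing stand at a bond order of 0.18 for C8-C3 at the transition state and a bond order of 0.47 for O5-C1. The atoms C8, C4 and O5 carry a bond order of 1.53 for C8-C4 and a bond order of 1.29 for C4-O5. The atoms C1, C6 and C3 carry a bond order of 1.23 for C1-C6 and a bond order of 1.70 for C6-C3. As progress, C8-C3 has made 18% of its change in bond order, and O5-C1 has made 47% of its change in bond order. The two forming and breaking bonds have made 33% of their change in bond order on average. At the transition state, C8-C3 is less advanced than O5-C1.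

The motion across the saddle point comes next, with a single imaginary frequency of 401i cm-1. C8-C3 makes up 24% of the stretching of the two forming and breaking bonds in the imaginary mode, and O5-C1 makes up 76% of the stretching of the two forming and breaking bonds in the imaginary mode. Along the path the bonds change in one stage, and along the path O5-C1 changes before C8-C3. On the position of the saddle point along that path, the blind forecast that the transition state would be central does not hold: the saddle point is early.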